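`CC(=O)/[CH:8]=[N+:2](\C)[CH2-:9].CO[C:1](C)=[CH2:3]`

Look at the one thing that differs between these two reactions: the group on C1 of the alkene. The methoxy member uses `CO[C:1](C)=[CH2:3]`, with oxygen attached to C1, and the hydroxymethyl member uses `C[C:1](CO)=[CH2:3]`, with carbon attached to C1. In both alkenes C1 also carries a methyl group, and C3 is a methylene end. Both meet the same partner, `CC(=O)/[CH:8]=[N+:2](\C)[CH2-:9]`.

Here is the methoxy reaction as drawn: `CC(=O)/[CH:8]=[N+:2](\C)[CH2-:9].CO[C:1](C)=[CH2:3]>>CO[C@:1]1(C)[CH2:9][N:2](C)[C@@H:8](C(C)=O)[CH2:3]1`. Here is the hydroxymethyl one: `CC(=O)/[CH:8]=[N+:2](\C)[CH2-:9].C[C:1](CO)=[CH2:3]>>CC(=O)[C@H:8]1[N:2](C)[CH2:9][C@:1](C)(CO)[CH2:3]1`. You can read two new bonds off each drawing: C8-C3 forms and C9-C1 forms. Each drawn product holds a five-membered ring.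

Where does the change sit? The group stands directly on C1, an atom that gains a bond, and C3 is its neighbour across the double bond. What does the swap do to the barrier? What charge sits on C1 and on C3 at the transition state? How far have the new bonds come there?

Take the barrier. For the energies, what follows is electronic energy at ωB97M-V/def2-TZVP on geometries from B3LYP-D3(BJ)/def2-SVP in the gas phase, with each barrier counted from the separated molecules, wherever nothing else is named. In the calculation, going from the methoxy member to the hydroxymethyl member lowers the barrier in electronic energy above the separated molecules at ωB97M-V/def2-TZVP//B3LYP-D3(BJ)/def2-SVP in the gas phase by 6.5 kcal/mol, from 12.0 kcal/mol to 5.5 kcal/mol.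

Now open up each transition state, and judge for yourself what you see. For the atoms and bonds, charges are IAO charges and bond orders are Wiberg bond orders in the IAO basis, at B3LYP-D3(BJ)/def2-SVP. Begin with C9-C1, the new bond on the changed atom. At C1, the atom that carries the group, the charge on C1 at the transition state of the methoxy member, 0.18 e, is more positive than that at the transition state of the hydroxymethyl member, -0.02 e. Now turn to C8-C3, the new bond on its neighbour. At C3, the charge on C3 at the transition state of the methoxy member, -0.37 e, is more negative than that at the transition state of the hydroxymethyl member, -0.32 e.

How far have the two new bonds come? On average the two forming bonds stand at 35% of their change in bond order at the transition state of the methoxy member, and on average the two forming bonds stand at 30% of their change in bond order at the transition state of the hydroxymethyl member. Put in one line, the transition state is early in both members.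

What about C8, C9 and the evenness of the bond changes? The two members are about the same in the charge on C8, the charge on C9 and the synchronicity, all at the transition state.

Where does each step end? The reaction energy in electronic energy between the separate, relaxed molecules of the two sides at ωB97M-V/def2-TZVP//B3LYP-D3(BJ)/def2-SVP in the gas phase for the methoxy member, -53.9 kcal/mol, is higher than that for the hydroxymethyl member, -61.9 kcal/mol.

There is a second pair of barriers for you to set beside the first: the barrier in electronic energy above the separated molecules at B3LYP-D3(BJ)/def2-SVP in the gas phase for the methoxy member, 8.3 kcal/mol, is higher than that for the hydroxymethyl member, 2.3 kcal/mol.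

Does the charge on C3 go along with the barrier in this pair?

In this pair the lower barrier in electronic energy above the separated molecules at ωB97M-V/def2-TZVP//B3LYP-D3(BJ)/def2-SVP in the gas phase goes with the less negative charge on C3 at the transition state.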